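Which bonds have to be made and broken, named by their atom labels, in `C/[N:3]=[C:4](\C)[O:7][c:8]1ccccc1C(=O)C(F)(F)F>>C[N:3]([C:4](C)=[O:7])[c:8]1ccccc1C(=O)C(F)(F)F`?

As drawn, from left to right, this step is a Chapman rearrangement.

C8-N3 is the new bond on the product side, and C8-O7 is the bond that is lost. At C4, O7-C4 rises to a double bond and C4-N3 drops to a single bond. Both sides hold the same atoms, neither side bears a formal charge, and no other molecule takes part as drawn.

What is the molecule on the left? It is one neutral molecule, a benzene ring with a short open chain joined to it through oxygen. C4 carries a methyl group, a double bond to N3 and a single bond to O7. N3 has two neighbours, C4 and a methyl group of its own. O7 also has two neighbours, C4 and the ring carbon C8.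

What stands beside the reacting ring carbon? The ring position next to C8 carries a ketone, and the carbonyl carbon of that ketone bears a trifluoromethyl group. The other four ring positions carry hydrogen.

What is the molecule on the right? It is an amide in which N3 has three carbon neighbours: its methyl carbon, C4 and C8. O7 has C4 as its one neighbour, as the oxygen of the amide carbonyl group.

Which neighbours does C8 have on each side? It has two ring carbons on both sides; its third neighbour is O7 on the left and N3 on the right.

The geometries come from B3LYP-D3(BJ)/def2-SVP and stay the same at both levels; a reaction energy is the difference between the reactant and the product, each at its lowest located minimum; electronic energies in the gas phase are used throughout. From B3LYP/def2-SVP to B3LYP-D3(BJ)/def2-SVP this step's reaction energy goes from -15.7 kcal/mol to -18.1 kcal/mol; that is a shift of -2.4 kcal/mol. Over 151 counted steps of this class, the shift has a median of -2.4 kcal/mol, eight of ten from -3.4 kcal/mol to -1.7 kcal/mol; this step, one of those counted, lies inside that span. On a further step of the class, take 2.4 kcal/mol off its reaction energy at B3LYP/def2-SVP to estimate the one at B3LYP-D3(BJ)/def2-SVP, allowing 1.0 kcal/mol, as far as that span reaches from the median; what the margin covers is the shift's spread among the counted steps, not the error of either level. Worked on this step, -15.7 kcal/mol less 2.4 kcal/mol makes -18.1 kcal/mol: the value at B3LYP-D3(BJ)/def2-SVP, to the tenth.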